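We start with the bonds that have to change in `C[C:4]1(C)[C:2](=O)[O:6][C@H:7]1c1ccc(Br)cc1>>C[C:4](C)=[CH:7]c1ccc(Br)cc1.O=[C:2]=[O:6]`. C4-C2 breaks and C7-O6 breaks. C4-C7 rises to a double bond, and O6-C2 rises to a double bond. Look at the left-hand side for a moment: the ring has four atoms, C2, C4, C7 and O6. C4 carries two methyl groups, C7 carries one hydrogen and the bromophenyl ring, and C2 carries the carbonyl oxygen. As drawn, from left to right, this step is a loss of carbon dioxide from a beta-lactone ([2+2] cycloreversion to an alkene).

The saddle point and the minima on both sides are optimised at B3LYP-D3(BJ)/def2-SVP, and every other level we discuss today is a single point on those geometries. Two questions go on the board. How high is the barrier at the geometry's own level? And how far do the barrier and the reaction energy differ from level to level?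

What follows is electronic energy at B3LYP-D3(BJ)/def2-SVP in the gas phase wherever nothing else is named, with each barrier counted from the reactant at its lowest located minimum. To reach the saddle point from the four-membered ring, the calculation finds a 37.0 kcal/mol barrier in electronic energy above the reactant at its lowest located minimum at B3LYP-D3(BJ)/def2-SVP in the gas phase. For the alkene and carbon dioxide on the right of the arrow, we write down a reaction energy of -10.4 kcal/mol in electronic energy between the separate, relaxed molecules of the two sides at B3LYP-D3(BJ)/def2-SVP in the gas phase.

Now we go through the other levels in turn, changing the basis set to begin with and the method after that. What does the next basis set give? The next line on the board is a 36.4 kcal/mol barrier in electronic energy above the reactant at its lowest located minimum at B3LYP-D3(BJ)/6-31G(d)//B3LYP-D3(BJ)/def2-SVP in the gas phase. Beside it we note a reaction energy of -9.4 kcal/mol in electronic energy between the separate, relaxed molecules of the two sides at B3LYP-D3(BJ)/6-31G(d)//B3LYP-D3(BJ)/def2-SVP in the gas phase. Set against B3LYP-D3(BJ)/def2-SVP, B3LYP-D3(BJ)/6-31G(d)//B3LYP-D3(BJ)/def2-SVP moves the barrier, counted from the reactant at its lowest located minimum, by 0.6 kcal/mol, which counts as about the same, both in electronic energy in the gas phase.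

One more basis set comes up with the same method. Here the calculation arrives at a 33.8 kcal/mol barrier in electronic energy above the reactant at its lowest located minimum at B3LYP-D3(BJ)/def2-TZVP//B3LYP-D3(BJ)/def2-SVP in the gas phase. The two sides of the arrow are separated by a reaction energy of -16.3 kcal/mol in electronic energy between the separate, relaxed molecules of the two sides at B3LYP-D3(BJ)/def2-TZVP//B3LYP-D3(BJ)/def2-SVP in the gas phase. Set against B3LYP-D3(BJ)/def2-SVP, B3LYP-D3(BJ)/def2-TZVP//B3LYP-D3(BJ)/def2-SVP lowers the barrier, counted from the reactant at its lowest located minimum, by 3.2 kcal/mol, both in electronic energy in the gas phase.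

Next we change the method and return to the basis set of the geometry's own level. This single point yields a 42.6 kcal/mol barrier in electronic energy above the reactant at its lowest located minimum at PBE0-D3(BJ)/def2-SVP//B3LYP-D3(BJ)/def2-SVP in the gas phase. For the two sides we have a reaction energy of -3.9 kcal/mol in electronic energy between the separate, relaxed molecules of the two sides at PBE0-D3(BJ)/def2-SVP//B3LYP-D3(BJ)/def2-SVP in the gas phase. Set against B3LYP-D3(BJ)/def2-SVP, PBE0-D3(BJ)/def2-SVP//B3LYP-D3(BJ)/def2-SVP raises the barrier, counted from the reactant at its lowest located minimum, by 5.6 kcal/mol, both in electronic energy in the gas phase.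

The final level on our list changes method and basis set at once. We write up a 43.0 kcal/mol barrier in electronic energy above the reactant at its lowest located minimum at ωB97X-D/def2-TZVP//B3LYP-D3(BJ)/def2-SVP in the gas phase. Next to it goes a reaction energy of -11.3 kcal/mol in electronic energy between the separate, relaxed molecules of the two sides at ωB97X-D/def2-TZVP//B3LYP-D3(BJ)/def2-SVP in the gas phase. Set against B3LYP-D3(BJ)/def2-SVP, ωB97X-D/def2-TZVP//B3LYP-D3(BJ)/def2-SVP raises the barrier, counted from the reactant at its lowest located minimum, by 5.9 kcal/mol, both in electronic energy in the gas phase.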